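The bonds to make in `C[Si](C)(C)[C:2]([CH:9]=[CH2:1])=[CH2:3].FC[CH:8]=[O:6]>>C[Si](C)(C)[C:2]1=[CH:9][CH2:1][C@@H:8](CF)[O:6][CH2:3]1` are C1-C8 and C3-O6. Nothing has to break outright, yet other bonds change in the drawing too. C1 and C3 are the two methylene ends of the diene, and the trimethylsilyl group stands on C2. C8 is the aldehyde carbon, carrying the fluoromethyl group, and O6 is its oxygen. C1-C9 drops to a single bond, C2-C3 drops to a single bond, and C8-O6 drops to a single bond. C9-C2 rises to a double bond. C1 joins C8 and C3 joins O6, so the product is a six-membered ring holding one oxygen. The step drawn here, read from left to right, is a hetero-Diels-Alder reaction of a diene with a heterodienophile.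

For a chemist planning this step, the calculation starts from one set of structures: the saddle point and the minima on both sides were optimised at B3LYP-D3(BJ)/def2-SVP, and every other level is a single point on those structures. The transition state is exo, and at the saddle point the reacting atoms form a ring of six atoms. How high is the barrier for this step? How far does that figure differ from level to level, and what happens to the reaction energy? Unless the sentence names something else, read every energy as electronic energy at B3LYP-D3(BJ)/def2-SVP in the gas phase and every barrier as measured from the separated molecules.

Before the barriers themselves, I look at the differences, level by level, much as I check a new batch against the old one. Keeping the functional and changing only the basis set, from B3LYP-D3(BJ)/def2-SVP to B3LYP-D3(BJ)/def2-TZVP//B3LYP-D3(BJ)/def2-SVP the barrier, counted from the separated molecules, rises by 4.0 kcal/mol; both barriers are in electronic energy in the gas phase. With a second functional on that same basis set, from B3LYP-D3(BJ)/def2-SVP to PBE0-D3(BJ)/def2-TZVP//B3LYP-D3(BJ)/def2-SVP the barrier, counted from the separated molecules, rises by 1.2 kcal/mol; both barriers are in electronic energy in the gas phase. A third functional comes in on the original basis set, and from B3LYP-D3(BJ)/def2-SVP to ωB97X-D/def2-SVP//B3LYP-D3(BJ)/def2-SVP the barrier, counted from the separated molecules, rises by 4.0 kcal/mol; both barriers are in electronic energy in the gas phase. That third functional then goes on the basis set of the first two single points, and from B3LYP-D3(BJ)/def2-SVP to ωB97X-D/def2-TZVP//B3LYP-D3(BJ)/def2-SVP the barrier, counted from the separated molecules, rises by 7.7 kcal/mol; both barriers are in electronic energy in the gas phase.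

Those are differences; what goes into my notebook is the barrier itself, level by level. The barrier in electronic energy above the separated molecules in the gas phase, always with the saddle point and the minima on both sides as optimised at B3LYP-D3(BJ)/def2-SVP, comes to 15.8 kcal/mol at B3LYP-D3(BJ)/def2-SVP, 19.8 kcal/mol at B3LYP-D3(BJ)/def2-TZVP, 17.0 kcal/mol at PBE0-D3(BJ)/def2-TZVP, 19.8 kcal/mol at ωB97X-D/def2-SVP and 23.5 kcal/mol at ωB97X-D/def2-TZVP.

The remaining question is the balance between the two sides, the open diene and the aldehyde against the closed ring. The list opens with a -32.4 kcal/mol reaction energy in electronic energy between the separate, relaxed molecules of the two sides at B3LYP-D3(BJ)/def2-SVP in the gas phase. Next stands a -25.1 kcal/mol reaction energy in electronic energy between the separate, relaxed molecules of the two sides at B3LYP-D3(BJ)/def2-TZVP//B3LYP-D3(BJ)/def2-SVP in the gas phase. The second single point has a -35.4 kcal/mol reaction energy in electronic energy between the separate, relaxed molecules of the two sides at PBE0-D3(BJ)/def2-TZVP//B3LYP-D3(BJ)/def2-SVP in the gas phase. The third has a -37.8 kcal/mol reaction energy in electronic energy between the separate, relaxed molecules of the two sides at ωB97X-D/def2-SVP//B3LYP-D3(BJ)/def2-SVP in the gas phase. The round ends with a -31.0 kcal/mol reaction energy in electronic energy between the separate, relaxed molecules of the two sides at ωB97X-D/def2-TZVP//B3LYP-D3(BJ)/def2-SVP in the gas phase.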